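Look at the step as drawn, `COC(=O)C[C:5]#[C:8][CH2:2][O:3][S@@:7](=O)c1ccccc1>>COC(=O)C[C:5](=[C:8]=[CH2:2])[S@:7](=O)(c1ccccc1)=[O:3]`, and name the bonds that have to be made and broken: C5-S7 has to form and C2-O3 has to break. As drawn, from left to right, this step is a [2,3] rearrangement of a propargyl sulfinate to an allenyl sulfone.

What is the molecule on the left? It is `COC(=O)C[C:5]#[C:8][CH2:2][O:3][S@@:7](=O)c1ccccc1`, a sulfinate ester. S7 carries the phenyl ring, an unlabelled oxygen joined to it by a double bond, and O3. O3 links S7 to the methylene carbon C2, and C2 is bonded to C8, one of the two alkyne carbons. What sits at the other alkyne carbon, C5? A methylene group that leads on to a methyl ester group.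

And the molecule on the right? It is `[CH2:2]=[C:8]=[C:5](CC(=O)OC)[S:7](=O)(=[O:3])c1ccccc1`, a sulfone that carries an allene. Which carbon holds the sulfur now? C5, the alkyne carbon that had no bond to C2. C5 has three partners on this side: S7, the methylene group of the ester arm, and C8. The bond C5-C8 is a triple bond on the left and a double bond on the right. C8-C2 rises to a double bond, which gives C8 a double bond on each side. C2 keeps its two hydrogens and stands as the terminal methylene carbon of the allene, with no bond to any oxygen. What has become of O3? It has lost C2 and remains on S7, and O3-S7 rises to a double bond. S7 now has four partners: C5, the phenyl ring and two oxygens, each joined to it by a double bond.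

The geometries come from B3LYP-D3(BJ)/def2-SVP and stay the same at both levels; reaction energies are differences between the reactant and the product, each at its lowest located minimum; electronic energies in the gas phase are used throughout.

The reaction energy of this step is 0.7 kcal/mol at B3LYP/def2-SVP, -3.1 kcal/mol at B3LYP-D3(BJ)/def2-SVP: the reaction energy shifts by -3.8 kcal/mol; so the reaction energy changes sign with the level.

For this class (78 counted steps), shifts run from -4.3 kcal/mol to -0.1 kcal/mol in eight cases of ten, with a median of -2.6 kcal/mol; this step is among those counted and lies inside that span.

As to a further step of the class, the class's rule gives its reaction energy at B3LYP-D3(BJ)/def2-SVP as the one at B3LYP/def2-SVP less 2.6 kcal/mol, with a margin of 2.5 kcal/mol, as far as that span reaches from the median; the margin tells how well the one level can stand in for the other in this class, not how accurate either is.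

This step by the rule: 0.7 kcal/mol less 2.6 kcal/mol comes to -1.9 kcal/mol; the calculation at B3LYP-D3(BJ)/def2-SVP has -3.1 kcal/mol; 1.2 kcal/mol apart, inside the margin. A basis as small as def2-SVP describes oxidised sulfur poorly. For steps of this kind the more reliable ωB97M-V/def2-TZVP puts the reaction energy about 12 kcal/mol lower than B3LYP-D3(BJ)/def2-SVP does, which would make it about -15 kcal/mol for this step.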